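Each carbon of the central double bond in `N#[C:4]/[C:3](N)=[C:9](/N)[CH:6]=O` carries an amino group. C3 also bears a cyano group, attached through its carbon C4, and C9 also bears a formyl group, attached through its carbon C6. As drawn, the cyano and formyl groups stand on the same side of that double bond, and the two amino groups share the other side. The reaction as drawn is `N#[C:4]/[C:3](N)=[C:9](/N)[CH:6]=O>>N[C:3]#[C:9]N.N#[C:4][CH:6]=O`. A class means here the same pattern of bonds that form, break or change their order, between the same elements; its members are steps of two public data sets, computed anew.

The four reacting atoms are all carbons: C3 and C9 of the double bond, the cyano carbon C4 next to C3, and the formyl carbon C6 next to C9. No formal charge appears on any atom of the three species as drawn. The single bonds C3-C4 and C6-C9 break, so each substituent carbon parts from the alkene carbon that held it. In the same step, a new bond forms between C4 and C6. C3, C4, C6 and C9 form a ring of four atoms at the saddle point. Every bond to nitrogen, oxygen or hydrogen is drawn alike on the two sides of the arrow: C4 keeps its triple bond to nitrogen, C6 keeps its hydrogen and its double bond to oxygen, and C3 and C9 keep their amino groups. What is new in the products is the triple bond between C3 and C9 in `NC#CN`, where each of these carbons bears an amino group and nothing else, and the C4-C6 bond in `N#CC=O`, where the cyano group sits directly on the formyl carbon.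

Counted from the minimum at the reactant end of the path: electronic energies, gas phase, geometries from B3LYP-D3(BJ)/def2-SVP throughout. 84.1 kcal/mol at B3LYP/def2-SVP, 84.3 kcal/mol at B3LYP-D3(BJ)/def2-SVP: this step's barrier moves by +0.2 kcal/mol between the two. That move has a median of -0.1 kcal/mol in its class (64 steps computed alike) and runs from -0.8 kcal/mol to +0.5 kcal/mol in eight of ten: this step lies inside that span. A small median move, -0.1 kcal/mol: what counts on a next step of this class computed alike is the allowance, 0.7 kcal/mol around the barrier at B3LYP/def2-SVP with the median added: it held in eight of ten or more of these steps. For this step too the sum came within the allowance: 84.0 kcal/mol, 0.3 kcal/mol from its barrier at B3LYP-D3(BJ)/def2-SVP; taken as it is, the barrier at B3LYP/def2-SVP misses that at B3LYP-D3(BJ)/def2-SVP by 0.2 kcal/mol; this step is itself among the 64 steps counted.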